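`CC[C:7](=[CH2:3])[CH:5]=[O:9].C1[CH:8]=[CH:1]1`

Let's begin with what has to change. C3-C8 forms and O9-C1 forms. C8-C1 drops to a single bond, C5-O9 drops to a single bond, C3-C7 drops to a single bond, and C7-C5 rises to a double bond. We write the whole thing out once: `CC[C:7](=[CH2:3])[CH:5]=[O:9].C1[CH:8]=[CH:1]1>>CC[C:7]1=[CH:5][O:9][C@@H:1]2C[C@@H:8]2[CH2:3]1`.

The partner in both reactions is `[CH:1]1=[CH:8]C1`, a three-membered ring whose double bond is C8-C1. Against it we set `[CH2:3]=[C:7]([CH:5]=[O:9])CC`, the ethyl member, and `[CH2:3]=[C:7](Br)[CH:5]=[O:9]`, the bromo member. The one thing we change is the group on C7. Let's look at where that puts it. C7 gains no new neighbour: it stays bonded to C3 and to C5 on both sides of the arrow. It is, though, the atom shared by C3-C7 and C7-C5, and its neighbour C3 takes one of the new bonds.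

What does the swap do to the barrier? Does it shift the balance between the two new bonds? And where does each reaction end up?

We need a convention on the board for the energies: the level is ωB97M-V/def2-TZVP//B3LYP-D3(BJ)/def2-SVP in the gas phase and the energies are given in electronic energy, unless something else is named; a barrier is counted from the separated molecules. In the calculation, going from the ethyl member to the bromo member lowers the barrier in electronic energy above the separated molecules at ωB97M-V/def2-TZVP//B3LYP-D3(BJ)/def2-SVP in the gas phase by 3.9 kcal/mol, from 18.8 kcal/mol to 14.9 kcal/mol.

Now we turn to the transition states, one member beside the other. In each, the reacting atoms form a ring of six atoms, with an exo shape. For the talk of progress, bond orders are Wiberg bond orders in the IAO basis, at B3LYP-D3(BJ)/def2-SVP. Along the path, the transition state is early in both members.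

The group sits on C7, and C3 is the neighbour that takes a new bond. The bond to ask about is C3-C8, then O9-C1 at the other end of the ring. How far has each come in the ethyl member, and how far in the bromo member? The calculation finds that the two members are about the same in the mean share of their change in bond order that the two forming bonds have made, the share of its change in bond order that C3-C8 has made and the share of its change in bond order that O9-C1 has made, all at the transition state.

Within the bromo member, which new bond has come further? At the transition state of the bromo member, O9-C1 is less advanced than C3-C8.

How evenly do the bonds change in each member? The synchronicity at the transition state of the bromo member, 0.71, is smaller than that at the transition state of the ethyl member, 0.77.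

The drawn products, `CCC1=CO[C@@H]2C[C@@H]2C1` and `BrC1=CO[C@@H]2C[C@@H]2C1`, each carry a six-membered ring fused to a three-membered ring. Where does the step end in energy? As computed, the reaction energy in electronic energy between the separate, relaxed molecules of the two sides at ωB97M-V/def2-TZVP//B3LYP-D3(BJ)/def2-SVP in the gas phase for the bromo member, -56.7 kcal/mol, is lower than that for the ethyl member, -53.3 kcal/mol.

Beside the opening pair of barriers, we write the pair from the geometry's own method: the barrier in electronic energy above the separated molecules at B3LYP-D3(BJ)/def2-SVP in the gas phase for the ethyl member, 12.0 kcal/mol, is higher than that for the bromo member, 8.0 kcal/mol.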